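Which of the two rival cycloadditions of `Cc1ccc(C)o1` with `CCCC=O`, endo or exo, has the lower barrier, and what differs between their transition states?

Both paths start from the same two molecules and make the same two bonds. The labelled drawing of the exo path serves for the atoms of both: `C[c:6]1o[c:7](C)[cH:5][cH:2]1.CCC[CH:9]=[O:1]>>CCC[C@H:9]1[C@@:6]2(C)O[C@:7](C)([CH:5]=[CH:2]2)[O:1]1`. In the diene, C6 and C7 are the ring carbons that carry the methyl groups, and the ring oxygen lies between them. C2 and C5 are the two inner carbons, each bearing a hydrogen, with C2 bonded to C6 and C5 bonded to C7. In the aldehyde, C9 is the carbonyl carbon, which carries the propyl group, and O1 is the carbonyl oxygen. C6-C9 forms as a new bond, and C7-O1 forms as a new bond. C9-O1 drops to a single bond. C2-C5 rises to a double bond, and C6-C2 and C5-C7 drop to single bonds. At the transition state of either path, the reacting atoms C6, C2, C5, C7, O1 and C9 form a ring of six atoms.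

The fork lies in the orientation of the propyl group alone. With propyl as the reference group, one path is exo and gives `CCC[C@@H]1O[C@@]2(C)C=C[C@]1(C)O2`, and the other is endo and gives `CCC[C@@H]1O[C@]2(C)C=C[C@@]1(C)O2`. The two products are drawn as stereoisomers of each other.

For all talk of bonds and charges below, the bond orders are of Wiberg's kind, in the IAO basis and the charges are IAO charges, at B3LYP-D3(BJ)/def2-SVP. Several questions are open. Where on each path does the transition state stand? How high is each barrier? Which of the two new bonds has come further at each transition state? What does each reaction come to in energy?

As for the place of the saddle point, the transition state is central in both paths.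

The next question is the height of each barrier. For the energies here, unless the sentence names something else, read every energy as electronic energy at ωB97M-V/def2-TZVP on geometries from B3LYP-D3(BJ)/def2-SVP in the gas phase and every barrier as measured from the separated molecules. Set side by side, from the endo path to the exo path the barrier in electronic energy above the separated molecules at ωB97M-V/def2-TZVP//B3LYP-D3(BJ)/def2-SVP in the gas phase goes up by 1.1 kcal/mol, from 22.4 kcal/mol to 23.5 kcal/mol. The endo path is favoured over the exo path, of the paths computed.

What sets the two transition states apart? On the shared side, the two paths are about the same in the mean share of their change in bond order that the two forming bonds have made, the charge on C6, the charge on C7, the charge on C9, the charge on O1 and the synchronicity, all at the transition state. Which new bond has come further on each path? Taking the exo path, at the exo transition state, C7-O1 is less advanced than C6-C9. Turning to the endo path, at the endo transition state, C6-C9 is further along than C7-O1.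

And the two sides of each reaction? Between them, the reaction energy in electronic energy between the separate, relaxed molecules of the two sides at ωB97M-V/def2-TZVP//B3LYP-D3(BJ)/def2-SVP in the gas phase on the endo path, -0.7 kcal/mol, and that on the exo path, -0.8 kcal/mol, are about the same.

How far does the gap hang on the level? The final comparison takes the barriers at the level used for the geometries: the barrier in electronic energy above the separated molecules at B3LYP-D3(BJ)/def2-SVP in the gas phase on the endo path, 21.6 kcal/mol, and that on the exo path, 22.6 kcal/mol, are about the same.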